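`Br[C:3]#[N+:7][O-:1].FC(F)(F)/[N:6]=[CH:5]/c1ccccc1>>FC(F)(F)[N:6]1[C:3](Br)=[N:7][O:1][C@H:5]1c1ccccc1`

`Br[C:3]#[N+:7][O-:1].N#CC/[N:6]=[CH:5]/c1ccccc1>>N#CC[N:6]1[C:3](Br)=[N:7][O:1][C@H:5]1c1ccccc1`

The two reactions drawn here belong to one class: read from left to right, each is a 1,3-dipolar cycloaddition of a nitrile oxide to an imine.

In the trifluoromethyl member and the cyanomethyl member alike, the nitrile oxide is one and the same molecule: bromine sits on C3, C3 is triply bonded to N7, and N7 is bonded to O1, with the formal positive charge on N7 and the formal negative charge on O1. Its partner in each member is an imine in which N6 is double-bonded to C5, and C5 carries a hydrogen and a phenyl ring.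

The bond changes as drawn are common to both members. Two bonds form: C3-N6 and O1-C5. No pair of atoms bonded in the reactants is parted in the products. N6-C5 drops to a single bond, and C3-N7, triple in the nitrile oxide, is drawn double in the product.

Each product is a neutral five-membered ring running O1, N7, C3, N6, C5. Bromine remains on C3, and C5 carries its hydrogen and phenyl ring as a stereocentre.

One group separates the members, and it stands on N6, an atom that gains a bond in the reaction. The trifluoromethyl member has there a carbon bearing three fluorine atoms; the cyanomethyl member has a methylene carbon bearing a cyano group. In each product that group remains on N6, now a ring atom with three single bonds.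

Either member's barrier starts from the separated molecules; at 1.0 kcal/mol or less a gap counts as too close to call; both media use one set of geometries, optimised in the gas phase; all barriers here are electronic energies from one level, B3LYP-D3(BJ)/def2-SVP.

The trifluoromethyl member comes to a barrier of 5.6 kcal/mol in the gas phase, the cyanomethyl member to one of 5.3 kcal/mol; the gap, 0.3 kcal/mol, is too close to call.

The trifluoromethyl member's barrier stands at 8.1 kcal/mol and the cyanomethyl member's at 5.9 kcal/mol in a conductor-like polarizable continuum model of acetonitrile: the cyanomethyl member has the lower barrier, by 2.2 kcal/mol.

The change from the gas phase to the conductor-like model of acetonitrile moves the trifluoromethyl member's barrier by +2.5 kcal/mol and the cyanomethyl member's by +0.6 kcal/mol; taken as the cyanomethyl member's barrier less the trifluoromethyl member's, the gap is -0.3 kcal/mol in the gas phase and -2.2 kcal/mol in the conductor-like model of acetonitrile, a move of 1.9 kcal/mol.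

With 67 pairs of 59 reactions of this class counted, the sizes of the moves have these medians: 2.5 kcal/mol for a barrier, 0.4 kcal/mol for a gap; for eight of ten gaps the move is 1.6 kcal/mol or less; where the gap is called in the gas phase, in 56 pairs, the order holds in the conductor-like model of acetonitrile in 51, turns in none and is too close to call in 5; the count takes in this pair too.

With a further pair of the class in view, take the gap in the gas phase as the estimate of the gap in the conductor-like model of acetonitrile, usually to within 1.6 kcal/mol; the barriers themselves move at least twice as far: 2.5 kcal/mol in the median against 0.4 kcal/mol; none of these numbers says how accurate the continuum model is.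

For this pair the gap's move is 1.9 kcal/mol: beyond the 1.6 kcal/mol that covers eight cases of ten; the order of the two is too close to call in the gas phase and called in the conductor-like model of acetonitrile, with the cyanomethyl member the lower.

How often such an estimate holds was counted on some computed cases of the class; for further cases it may hold less often.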